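What the forecaster could see were the drawn structures, the bonds that change, the level, the medium and the question asked; what it could not see was any number of the calculation. The reaction as drawn is `F[C:5][F:4].CC(C)(C(F)(F)F)[C:1]#[CH:8]>>CC(C)(C(F)(F)F)[C:1]1=[CH:8][C:5]1(F)[F:4]`. The step drawn here, read from left to right, is an addition of a singlet carbene to an alkyne (a cyclopropene forms). Partner A is `F[C:5][F:4]`, which bears F4 and C5, and partner B is `[CH:8]#[C:1]C(C)(C)C(F)(F)F`, which bears C1 and C8. Partner A is a single carbon, C5, with two fluorines on it. In partner B, C8 carries the hydrogen, and C1 carries a quaternary carbon with two methyl groups and a trifluoromethyl group. Two bonds form, C5-C8 and C5-C1, and C8-C1 is drawn triple on the left and double on the right.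

The forecaster reasoned that the fluorine lone pairs would feed the empty p orbital of C5, and it judged the carbene electrophilic yet tamed. It thought the tightly held pi bond of the alkyne a poor partner for such a carbene, and it expected a real barrier. It reasoned that the tertiary substituent should raise that barrier somewhat above the value for a plain terminal alkyne. The forecaster expected an asymmetric approach. It reasoned that the terminal C8 would be the more open site and that the trifluoromethyl group would pull electron density away from C1. The forecaster therefore expected C5-C8 to be shorter than C5-C1 at the transition state. It also judged the step strongly exothermic because two sigma bonds would arise from a carbene and a pi bond. From this it concluded that the transition state should be early, with both forming bonds still long and the alkyne only slightly bent. The forecaster concluded with one figure for the barrier and one length for each forming bond.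

The calculation can now take these questions one at a time. The setting, unless another is named: electronic energy, ωB97M-V/def2-TZVP//B3LYP-D3(BJ)/def2-SVP, the gas phase, with a barrier measured from the complex of the two partners. The path runs in one stage. The saddle point carries a single imaginary frequency of 398i cm-1. The whole step comes with a reaction energy of -48.9 kcal/mol in electronic energy between the minima at the two ends of the path at ωB97M-V/def2-TZVP//B3LYP-D3(BJ)/def2-SVP in the gas phase. How high is the barrier? With the saddle point and the minima on both sides kept as optimised at B3LYP-D3(BJ)/def2-SVP, the barrier in electronic energy above the complex of the two partners in the gas phase comes to 7.5 kcal/mol at B3LYP-D3(BJ)/def2-SVP, 6.5 kcal/mol at B3LYP-D3(BJ)/6-31G(d), 11.5 kcal/mol at M06-2X/6-311+G(d,p), 12.2 kcal/mol at M06-2X/def2-TZVP and 14.2 kcal/mol at ωB97M-V/def2-TZVP. The blind forecast of 12.0 kcal/mol for the barrier in electronic energy above the complex of the two partners at ωB97M-V/def2-TZVP//B3LYP-D3(BJ)/def2-SVP in the gas phase lies 2.2 kcal/mol under the calculated value.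

Next comes the geometry of the saddle point. The optimised structure has C5-C8 at 1.94 Å at the transition state. The forecast of 2.20 Å for C5-C8 is 0.26 Å longer than the calculated value. The other forming bond appears as C5-C1 at 2.56 Å. The forecast of 2.50 Å for C5-C1 is 0.06 Å shorter than the calculated value and counts as a hit. At the opposite end of the path, the ring shows C5-C8 at 1.45 Å at the product end of the path and C5-C1 at 1.45 Å. Turning to the motion across the saddle point, of the stretching of the two forming bonds in the imaginary mode, C5-C8 makes up 79%, and of the stretching of the two forming bonds in the imaginary mode, C5-C1 makes up 21%.

The electronic side of the encounter needs a definition. The bond orders are of Wiberg's kind, in the IAO basis and the charges are IAO charges, at B3LYP-D3(BJ)/def2-SVP. Before the partners meet, the calculation places the HOMO of partner B at -7.8 eV at B3LYP-D3(BJ)/def2-SVP and the LUMO of partner A at -2.4 eV at B3LYP-D3(BJ)/def2-SVP. Their counterparts are the HOMO of partner A at -8.2 eV at B3LYP-D3(BJ)/def2-SVP and the LUMO of partner B at 0.7 eV at B3LYP-D3(BJ)/def2-SVP. The gap from the HOMO of partner A to the LUMO of partner B at B3LYP-D3(BJ)/def2-SVP, 8.9 eV, is larger than the gap from the HOMO of partner B to the LUMO of partner A at B3LYP-D3(BJ)/def2-SVP, 5.4 eV. Charge has shifted between the partners: partner B has given up 0.12 e of charge at the transition state, and partner A has taken up 0.12 e of charge at the transition state.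

Reaching the geometry of the saddle point has a price for each partner. The electronic distortion energy of partner B at B3LYP-D3(BJ)/def2-SVP in the gas phase, 5.6 kcal/mol, is larger than that of partner A, 0.9 kcal/mol. Set against that cost stands an electronic interaction energy of -3.6 kcal/mol between the two distorted partners at the transition state at B3LYP-D3(BJ)/def2-SVP in the gas phase.

How far have the bonds come? The saddle point has C5-C8 with a bond order of 0.44 at the transition state and C5-C1 with a bond order of 0.34, and the old triple bond appears as C8-C1 with a bond order of 2.45. C5-C8 stands at 42% of its change in bond order, and C5-C1 stands at 32% of its change in bond order. On average the two forming bonds stand at 37% of their change in bond order. On the look of the transition state, the blind forecast that the transition state would be early holds: the transition state is early.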